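`CC(C)/[CH:1]=[S+:7]/[O-:9].C[C:6](C)=[CH:4]C=O>>CC(C)[C@@H:1]1[S:7][O:9][C:6](C)(C)[C@H:4]1C=O`

`CC(C)/[CH:1]=[S+:7]/[O-:9].C[C:6](C)=[CH:4]OC(F)(F)F>>CC(C)[C@H:1]1[S:7][O:9][C:6](C)(C)[C@@H:4]1OC(F)(F)F`

The two reactions drawn here belong to one class: read from left to right, each is a 1,3-dipolar cycloaddition of a sulfine (a thiocarbonyl oxide) to an alkene.

The sulfine is the same in the formyl member and the trifluoromethoxy member: an isopropyl group on C1, a carbon-sulfur double bond C1-S7, and O9 on sulfur, with the positive charge drawn on S7 and the negative charge on O9. The alkene shares its frame as well: C4 and C6 are joined by a double bond, C6 carries two methyl groups, and C4 carries one hydrogen and one further group.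

In both reactions two bonds form, C1-C4 and O9-C6. No bond breaks outright as drawn: C1-S7 drops to a single bond, and C4-C6 drops to a single bond. The formal charges on S7 and O9 are gone in the product.

One group is changed, the group on C4. In the formyl member it is a formyl group, bound to C4 through its carbon. In the trifluoromethoxy member it is a trifluoromethoxy group, bound to C4 through its oxygen, and that oxygen carries a carbon with three fluorines. C4 is one of the atoms that gains a bond, so the changed group stands directly on a reacting atom.

Each product is a saturated ring of five atoms, running C1, S7, O9, C6, C4 and back to C1. S7 and O9 stay bonded to each other. The isopropyl group remains on C1, the two methyl groups on C6 and the changed group on C4. C1 and C4 are drawn as stereocentres in both products.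

The two barriers have the same kind of zero: the separated molecules; the energies in both media rest on the geometries optimised in the gas phase; no lower barrier is named where the two lie within 1.0 kcal/mol; electronic energy and the level B3LYP-D3(BJ)/def2-SVP apply to every barrier here.

The barriers in the gas phase are 3.5 kcal/mol for the formyl member and 6.7 kcal/mol for the trifluoromethoxy member; the formyl member's is the lower by 3.2 kcal/mol.

The formyl member's barrier stands at 6.4 kcal/mol and the trifluoromethoxy member's at 9.1 kcal/mol in a conductor-like polarizable continuum model of acetonitrile: the formyl member has the lower barrier, by 2.7 kcal/mol.

Set against the gas phase, the conductor-like model of acetonitrile moves the formyl member's barrier by +2.9 kcal/mol and the trifluoromethoxy member's by +2.4 kcal/mol; the gap, the trifluoromethoxy member's barrier less the formyl member's, goes from +3.2 kcal/mol to +2.7 kcal/mol: a move of 0.5 kcal/mol.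

Taking the counted pairs of the class together, 436 pairs of 356 reactions, the sizes of the moves have these medians: 2.2 kcal/mol for a barrier, 0.7 kcal/mol for a gap; for eight of ten gaps the move is 1.1 kcal/mol or less; where the gap is called in the gas phase, in 297 pairs, the order holds in the conductor-like model of acetonitrile in 252, turns in none and is too close to call in 45; the count takes in this pair too.

When a further pair of the class is taken up, the gap in the gas phase stands for the gap in the conductor-like model of acetonitrile, give or take 1.1 kcal/mol in eight cases of ten; a barrier by itself moves by 2.2 kcal/mol in the median, at least twice as far as a gap (0.7 kcal/mol); these numbers leave aside how near the continuum model comes to the truth.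

Here the gap moves by 0.5 kcal/mol, which is within the allowance of 1.1 kcal/mol; and the order stands: the lower barrier is the formyl member's in the gas phase and in the conductor-like model of acetonitrile.

How often such an estimate holds was counted on some computed cases of the class; for further cases it may hold less often.

The def2-SVP basis is too small for the bonds of oxidised sulfur. With the geometries unchanged, a better level, ωB97M-V/def2-TZVP, gives gas-phase barriers of 13.8 kcal/mol for the formyl member and 17.5 kcal/mol for the trifluoromethoxy member.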